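On seeing the structures, the forecaster thought that the ketene and the aldehyde should join into a four-membered ring. Partner A is `C[C:1](=[C:8]=O)C(C)C`, which bears C1 and C8, and partner B is `CC[CH:5]=[O:3]`, which bears O3 and C5. The drawn product is a four-membered lactone, with a ring of three carbons and one oxygen. C1-C5 forms between the ketene terminus and the aldehyde carbon, and C8-O3 forms between the central ketene carbon and the aldehyde oxygen. C1-C8 drops to a single bond, and C5-O3 drops to a single bond. C1 bears a methyl and an isopropyl group, C5 bears an ethyl group and a hydrogen, and C8 keeps its outer oxygen as a carbonyl group.

The forecaster reasoned that C8 should be the strongly electrophilic centre of the ketene. It expected a lone pair of O3 to attack that carbon. It thought that C1-C5 would acquire real bonding only once charge had built up on C1. The forecaster expected the two groups on C1 to hamper the approach of C5. It guessed that C1-C5 would stay long at the saddle point, while C8-O3 should be clearly more advanced.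

The forecaster judged four-membered ring closures to be costly in themselves. It reasoned that the geometry should force a twisted approach. It reasoned too that two molecules would lose their freedom to move and turn, and that this would add to the free energy barrier. It expected the substituted ketene to be less reactive than the parent. From all this it guessed a figure for the barrier and a length for each new bond. It concluded that the transition state should be central, with one bond well formed and the other barely begun.

Now the calculation. The path runs in one stage. How close have the reacting atoms come? The calculation has the two carbons at a C1-C5 distance of 2.32 Å at the transition state. The forecast of 2.30 Å for C1-C5 came out 0.02 Å too short, which counts as a hit. On the oxygen side, the optimised structure shows a C8-O3 distance of 1.84 Å. The forecast of 1.85 Å for C8-O3 came out 0.01 Å too long, which counts as a hit. The finished ring carries a C1-C5 distance of 1.56 Å at the product end of the path and a C8-O3 distance of 1.36 Å.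

Distances give the geometry; the next question is the bonding. Bond orders are Wiberg bond orders in the IAO basis and charges are IAO charges, at B3LYP-D3(BJ)/def2-SVP. The bond order of C1-C5 at the transition state, 0.30, is smaller than that of C8-O3, 0.40. The two old double bonds stand at a C1-C8 bond order of 1.35 at the transition state and a C5-O3 bond order of 1.40. C1-C5 has made 31% of its change in bond order, and C8-O3 has made 38% of its change in bond order. By this measure the two bonds are more evenly advanced than in the forecast of one well formed and the other barely begun. On average the two forming bonds stand at 34% of their change in bond order. The blind forecast that the transition state would be central does not hold: the transition state is early.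

Has charge moved between the molecules? In the calculation, partner A has given up 0.04 e of charge at the transition state, and partner B has taken up 0.04 e of charge at the transition state. And on the ring atoms? The central ketene carbon has 0.39 e on C8 at the reactant end of the path and then 0.44 e on C8 at the transition state. The aldehyde oxygen has -0.38 e on O3 at the reactant end of the path and then -0.43 e on O3 at the transition state. The ketene terminus has -0.19 e on C1 at the reactant end of the path and then -0.13 e on C1 at the transition state. The guess that charge would first build up on C1 does not hold at the transition state, where C1 has become less negative. The aldehyde carbon has 0.27 e on C5 at the reactant end of the path and then 0.23 e on C5 at the transition state.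

What remains is the price of the step. What follows is free energy (low modes after Grimme, 1 atm) at ωB97M-V/def2-TZVP on geometries from B3LYP-D3(BJ)/def2-SVP in the gas phase wherever nothing else is named, with each barrier counted from the separated molecules. Closing the ring ends with a reaction energy in free energy (low modes after Grimme, 1 atm) between the separate, relaxed molecules of the two sides at ωB97M-V/def2-TZVP//B3LYP-D3(BJ)/def2-SVP in the gas phase that comes to -16.7 kcal/mol. Bending each molecule into its shape at the top of the path has a cost of its own: the electronic distortion energy of partner B at B3LYP-D3(BJ)/def2-SVP in the gas phase, 8.5 kcal/mol, is smaller than that of partner A, 21.1 kcal/mol. Between the bent molecules the calculation finds an electronic interaction energy of -7.8 kcal/mol between the two distorted partners at the transition state at B3LYP-D3(BJ)/def2-SVP in the gas phase. One figure for the climb is a barrier in electronic energy above the separated molecules at B3LYP-D3(BJ)/def2-SVP in the gas phase that comes to 21.7 kcal/mol. The second figure for the climb is a barrier in free energy (low modes after Grimme, 1 atm) above the separated molecules at ωB97M-V/def2-TZVP//B3LYP-D3(BJ)/def2-SVP in the gas phase that comes to 40.7 kcal/mol. The blind forecast of 32.0 kcal/mol for the barrier in free energy (low modes after Grimme, 1 atm) above the separated molecules at ωB97M-V/def2-TZVP//B3LYP-D3(BJ)/def2-SVP in the gas phase came out 8.7 kcal/mol too low.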